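How far along its path does the saddle point of the step below lie, and where does that place it among the steps of its class?

The ring of atoms in which the bonds change can be traced in the reaction as drawn, `C[Si](C)(C)O[C:3]([O:6][CH2:8][C:1]#[CH:9])=[CH2:2]>>C[Si](C)(C)O[C:3](=[O:6])[CH2:2][CH:9]=[C:1]=[CH2:8]`: it runs through C2, C3, O6, C8, C1 and C9, and at the saddle point these reacting atoms form a ring of six atoms. The step drawn here, read from left to right, is a propargyl Claisen-type [3,3]-sigmatropic rearrangement to an allene.

The reactant is a ketene acetal. Its central carbon, C3, carries three groups: the methylene carbon C2 through a double bond, the ether oxygen O6, and a trimethylsilyloxy group. O6 leads on to the methylene carbon C8, which is bonded to the alkyne carbon C1. C1 is triple-bonded to C9, the terminal alkyne carbon, which bears one hydrogen.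

The two ends of this chain are C2 and C9, and the new bond C2-C9 forms between them. At the other side of the chain, O6-C8 breaks. Four bonds change their order in the same step. C3-O6 rises to a double bond, and C2-C3 drops to a single bond. C8-C1 rises to a double bond, and C1-C9 drops from a triple to a double bond.

The groups on the reacting atoms are few. C2 and C8 each bear two hydrogens, C9 bears one, and C1 bears none. O6 bears no group beyond its two ring neighbours in the reactant. The one substituent that is neither hydrogen nor part of the chain is the trimethylsilyloxy group on C3, where silicon carries three methyl groups. This group stays on C3 throughout.

The product is a trimethylsilyl ester. C3 is now its carbonyl carbon, with O6 as the carbonyl oxygen. C2 is a methylene group between C3 and C9. C9 bears its hydrogen, C1 is the central carbon of the allene, and C8 is the methylene end of the allene.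

Energies are electronic, at B3LYP-D3(BJ)/def2-SVP in the gas phase, counted from the minimum at the reactant end of the path; how far a bond has come means the share made of its change in Wiberg bond order between the path's two ends. The barrier comes to 18.1 kcal/mol, the reaction energy to -43.4 kcal/mol. The saddle point has C2-C9 at 2.20 Å (bond order 0.33) and O6-C8 at 1.65 Å (bond order 0.65). There the two forming and breaking bonds have come 31% of their way on the mean; in its class, 120 steps computed alike, the median is 38% and eight of ten lie between 32% and 41%: this step lies at the lower edge of that span, within a point of its end. Of these steps the half with a reaction energy of -24.9 kcal/mol or under has its saddle points at a median of 37%, the other half at 40%: in this class the bonds have come less far at the saddle points of the more downhill steps; this step is of the more downhill half. Its class beside two others computed alike, in the order of their median reaction energies; each gives that median and the median of how far the bonds have come at the saddle points: an intramolecular Diels-Alder reaction, 166 steps: -36.3 kcal/mol, 35%; this step's class, 120 steps: -24.9 kcal/mol, 38%; a [1,5]-sigmatropic shift of a silyl group around a cyclopentadiene ring, 152 steps: +1.4 kcal/mol, 51%. On a next step of this step's class allow for 6 points to either side of the class's median: eight of ten or more of its steps lie within that; less far the more downhill that next step is.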